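Look at this step with me: `CC(=O)[CH2:7][C@@H:2](C(F)(F)F)[O:6][C:3](C)=[O:8]>>CC(=O)/[CH:7]=[CH:2]\C(F)(F)F.C[C:3](=[O:6])[OH:8]`.

Which bonds have to be made and broken? H7 leaves C7 and lands on O8, so H7-O8 forms and H7-C7 breaks. C2-O6 breaks as well. In the reactant, C2 carries O6 and the trifluoromethyl group, and C7 carries the ketone carbonyl group. What becomes of the atoms in between? C7-C2 gains double-bond character, which gives `CC(=O)/C=C\C(F)(F)F`. O6-C3 rises to a double bond and C3-O8 drops to a single bond, which gives `CC(=O)O`.

The step drawn here, read from left to right, is an ester pyrolysis (syn elimination of an acid from a carboxylic or carbonic ester).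

At the saddle point the reacting atoms form a ring of six atoms. That saddle point and the minima on both sides were optimised at B3LYP-D3(BJ)/def2-SVP, and each other level here is a single point on those geometries. So you have three questions. How high is the saddle point? What lies between the two ends of the path? How far do these numbers differ from level to level?

The setting, unless another is named: electronic energy, B3LYP-D3(BJ)/def2-SVP, the gas phase, with a barrier measured from the reactant at its lowest located minimum.

How high, then? The calculation finds a barrier that comes to 45.5 kcal/mol above the reactant at its lowest located minimum, in electronic energy at B3LYP-D3(BJ)/def2-SVP in the gas phase. The first single point brings a barrier that comes to 46.9 kcal/mol above the reactant at its lowest located minimum, in electronic energy at B3LYP/def2-SVP//B3LYP-D3(BJ)/def2-SVP in the gas phase. Keep that functional, change the basis set, and you have a barrier that comes to 50.4 kcal/mol above the reactant at its lowest located minimum, in electronic energy at B3LYP/6-31G(d)//B3LYP-D3(BJ)/def2-SVP in the gas phase. Keep that basis set, change the functional, and you have a barrier that comes to 53.0 kcal/mol above the reactant at its lowest located minimum, in electronic energy at M06-2X/6-31G(d)//B3LYP-D3(BJ)/def2-SVP in the gas phase. Two levels remain, and they share a basis set. The first of the pair brings a barrier that comes to 46.6 kcal/mol above the reactant at its lowest located minimum, in electronic energy at PBE0-D3(BJ)/def2-TZVP//B3LYP-D3(BJ)/def2-SVP in the gas phase. The second brings a barrier that comes to 49.5 kcal/mol above the reactant at its lowest located minimum, in electronic energy at ωB97M-V/def2-TZVP//B3LYP-D3(BJ)/def2-SVP in the gas phase.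

Now the other end of the path. What lies between the reactant and the separate products? Starting from the level of the geometry, you have a reaction energy of 25.8 kcal/mol between the separate, relaxed molecules of the two sides, in electronic energy at B3LYP-D3(BJ)/def2-SVP in the gas phase. Next in the same order stands a reaction energy of 21.6 kcal/mol between the separate, relaxed molecules of the two sides, in electronic energy at B3LYP/def2-SVP//B3LYP-D3(BJ)/def2-SVP in the gas phase. After it comes a reaction energy of 23.5 kcal/mol between the separate, relaxed molecules of the two sides, in electronic energy at B3LYP/6-31G(d)//B3LYP-D3(BJ)/def2-SVP in the gas phase. The change of functional brings a reaction energy of 31.0 kcal/mol between the separate, relaxed molecules of the two sides, in electronic energy at M06-2X/6-31G(d)//B3LYP-D3(BJ)/def2-SVP in the gas phase. The pair then has a reaction energy of 24.0 kcal/mol between the separate, relaxed molecules of the two sides, in electronic energy at PBE0-D3(BJ)/def2-TZVP//B3LYP-D3(BJ)/def2-SVP in the gas phase. Its second member has a reaction energy of 23.4 kcal/mol between the separate, relaxed molecules of the two sides, in electronic energy at ωB97M-V/def2-TZVP//B3LYP-D3(BJ)/def2-SVP in the gas phase.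

How far does each barrier stand from the one at the level of the geometry? Going through the levels in that order again, in electronic energy in the gas phase, the change from B3LYP-D3(BJ)/def2-SVP to B3LYP/def2-SVP//B3LYP-D3(BJ)/def2-SVP raises the barrier, counted from the reactant at its lowest located minimum, by 1.4 kcal/mol. Next, in electronic energy in the gas phase, the change from B3LYP-D3(BJ)/def2-SVP to B3LYP/6-31G(d)//B3LYP-D3(BJ)/def2-SVP raises the barrier, counted from the reactant at its lowest located minimum, by 4.9 kcal/mol. Then, in electronic energy in the gas phase, the change from B3LYP-D3(BJ)/def2-SVP to M06-2X/6-31G(d)//B3LYP-D3(BJ)/def2-SVP raises the barrier, counted from the reactant at its lowest located minimum, by 7.5 kcal/mol. For the pair, in electronic energy in the gas phase, the change from B3LYP-D3(BJ)/def2-SVP to PBE0-D3(BJ)/def2-TZVP//B3LYP-D3(BJ)/def2-SVP raises the barrier, counted from the reactant at its lowest located minimum, by 1.1 kcal/mol. Last of all, in electronic energy in the gas phase, the change from B3LYP-D3(BJ)/def2-SVP to ωB97M-V/def2-TZVP//B3LYP-D3(BJ)/def2-SVP raises the barrier, counted from the reactant at its lowest located minimum, by 4.0 kcal/mol.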